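`[CH:9]#[N+:3][CH2-:2].O=[N+]([O-])/[CH:1]=[CH:4]/C1CC1>>O=[N+]([O-])[C@H:1]1[CH2:2][N:3]=[CH:9][C@@H:4]1C1CC1`

Drawn, the reaction joins a three-atom chain of a methine carbon, a nitrogen with a formal positive charge and a methylene carbon with a formal negative charge to a nitroalkene that bears a cyclopropyl ring. The bonds C9-C4 and C2-C1 form, and a five-membered ring closes. Of the carbon atoms at the two ends of the three-atom chain and of the alkene, whose charge changes most toward positive on the way to the transition state?

In the naming used below, partner A is `[CH:9]#[N+:3][CH2-:2]`, which bears C2, N3 and C9, and partner B is `O=[N+]([O-])/[CH:1]=[CH:4]/C1CC1`, which bears C1 and C4. As for the starting point of the computed path, the reactant end of the path is one complex in which the two partners lie side by side.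

The IAO charges on the labelled atoms, at B3LYP-D3(BJ)/def2-SVP, in e, each at the reactant end of the path, at the transition state and at the product end: C9 -0.24, -0.08, 0.02; N3 0.03, -0.01, -0.26; C2 -0.26, -0.21, -0.15; C4 -0.06, -0.09, -0.13; C1 -0.14, -0.18, -0.07. C9 is the methine carbon drawn with a triple bond to the nitrogen N3, and the largest shift toward positive charge among the labelled atoms on the way to the transition state is C9's: 0.16 e. The larger part of the shift in charge on the labelled atoms takes place after the transition state.

Bond by bond, the Wiberg order (IAO basis, at B3LYP-D3(BJ)/def2-SVP) at the reactant end of the path, the transition state, the product end: C9-C4 0.00, 0.30, 0.98; C2-C1 0.00, 0.15, 0.97; C4-C1 1.78, 1.53, 0.96; N3-C2 1.65, 1.54, 1.02. Over the bonds that form or break (C9-C4 and C2-C1), and not over those that only change their order, the synchronicity at the transition state comes to 0.67; at 1 all of them would have gone through the same share of their change in bond order. C9 meets the alkene carbon C4 that holds the cyclopropyl ring, while the methylene carbon C2 meets C1, the carbon that holds the nitro group. Both the three-atom chain and the nitroalkene are distorted on the way, and to reach their shapes at the transition state the two partners need about as much electronic energy at B3LYP-D3(BJ)/def2-SVP in the gas phase: partner A 7.3 kcal/mol, partner B 6.1 kcal/mol. Beside these two costs the calculation places an electronic interaction energy of -14.7 kcal/mol between the two distorted partners at the transition state at B3LYP-D3(BJ)/def2-SVP in the gas phase. For the ring closure through C9-C4 and C2-C1 the computed path shows a barrier of 1.2 kcal/mol in electronic energy above the separated molecules at ωB97M-V/def2-TZVP//B3LYP-D3(BJ)/def2-SVP in the gas phase.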